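The bonds to be made and broken are read off `FC(F)(F)[C:3]1=[CH:1][C@@H:6](C2CC2)[O:9]1>>FC(F)(F)[C:3](/[CH:1]=[CH:6]/C1CC1)=[O:9]`: O9-C6 breaks, C3-C1 drops to a single bond, O9-C3 rises to a double bond, and C1-C6 rises to a double bond. The reactant is a four-membered ring of three carbons and one oxygen, with a trifluoromethyl group on the alkene carbon bonded to oxygen and a cyclopropyl group on the saturated carbon. The product is an open-chain ketone, with the trifluoromethyl group on the carbonyl carbon and the cyclopropyl group on one end of the new carbon-carbon double bond. As drawn, from left to right, this step is a four-electron ring opening of a 2H-oxete.

How high is the saddle point between these two structures? One saddle point can be quoted as several barriers, so which kind of energy is meant, and from which minimum does the count start?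

Read every energy as electronic energy at ωB97M-V/def2-TZVP on geometries from B3LYP-D3(BJ)/def2-SVP in the gas phase unless the sentence names something else, and every barrier as measured from the reactant at its lowest located minimum. For the step, the calculation finds a barrier above the reactant at its lowest located minimum, in electronic energy at ωB97M-V/def2-TZVP//B3LYP-D3(BJ)/def2-SVP in the gas phase that comes to 20.4 kcal/mol.

Zero-point energy is the next kind on the way. The computed step carries a barrier above the reactant at its lowest located minimum, in electronic energy with zero-point energy at ωB97M-V/def2-TZVP//B3LYP-D3(BJ)/def2-SVP in the gas phase that comes to 18.9 kcal/mol. Going from electronic energy to electronic energy with zero-point energy at B3LYP-D3(BJ)/def2-SVP in the gas phase lowers the barrier, counted from the reactant at its lowest located minimum, by 1.5 kcal/mol.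

The enthalpy of activation is the enthalpy of the transition state minus the enthalpy of the reactant. In the calculation, the step has a barrier above the reactant at its lowest located minimum, in enthalpy at ωB97M-V/def2-TZVP//B3LYP-D3(BJ)/def2-SVP in the gas phase that comes to 18.9 kcal/mol. Going from electronic energy to enthalpy at B3LYP-D3(BJ)/def2-SVP in the gas phase lowers the barrier, counted from the reactant at its lowest located minimum, by 1.5 kcal/mol.

Free energy opens with the harmonic treatment, which gives the step a barrier above the reactant at its lowest located minimum, in free energy (harmonic, 1 atm) at ωB97M-V/def2-TZVP//B3LYP-D3(BJ)/def2-SVP in the gas phase that comes to 18.8 kcal/mol. Going from electronic energy to free energy (harmonic, 1 atm) at B3LYP-D3(BJ)/def2-SVP in the gas phase lowers the barrier, counted from the reactant at its lowest located minimum, by 1.6 kcal/mol. What does the treatment of low modes do to this figure? With the low modes handled after Grimme, the step shows a barrier above the reactant at its lowest located minimum, in free energy (low modes after Grimme, 1 atm) at ωB97M-V/def2-TZVP//B3LYP-D3(BJ)/def2-SVP in the gas phase that comes to 18.8 kcal/mol. Going from electronic energy to free energy (low modes after Grimme, 1 atm) at B3LYP-D3(BJ)/def2-SVP in the gas phase lowers the barrier, counted from the reactant at its lowest located minimum, by 1.6 kcal/mol.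

The standard state is the remaining choice among the kinds of energy. With the harmonic treatment, the step shows a barrier above the reactant at its lowest located minimum, in free energy (harmonic, 1 M) at ωB97M-V/def2-TZVP//B3LYP-D3(BJ)/def2-SVP in the gas phase that comes to 18.8 kcal/mol. With the low modes after Grimme, it shows a barrier above the reactant at its lowest located minimum, in free energy (low modes after Grimme, 1 M) at ωB97M-V/def2-TZVP//B3LYP-D3(BJ)/def2-SVP in the gas phase that comes to 18.8 kcal/mol.

From where is the count taken? Each barrier so far starts at the reactant at its lowest located minimum. The minimum at the reactant end of the path is a starting point of its own, and from it the step has a barrier above the minimum at the reactant end of the path, in electronic energy at ωB97M-V/def2-TZVP//B3LYP-D3(BJ)/def2-SVP in the gas phase that comes to 20.4 kcal/mol.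

The path ends at the ketone `O=C(/C=C/C1CC1)C(F)(F)F`. The step has a -26.4 kcal/mol reaction energy between the minima at the two ends of the path, in electronic energy at ωB97M-V/def2-TZVP//B3LYP-D3(BJ)/def2-SVP in the gas phase. The step also has a -30.9 kcal/mol reaction energy between the minima at the two ends of the path, in electronic energy at B3LYP-D3(BJ)/def2-SVP in the gas phase.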